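Notes to self on one step: `C1C(CCC1)[C@@]1(C(=O)c2c(cc(OC/[CH:5]=[CH:8]/[CH2:6])c(c2Cl)Cl)C1)C.[CH:9](=[CH2:2])C#N>>c12c(C[C@@](C1=O)(C1CCCC1)C)cc(c(c2Cl)Cl)OC/[CH:5]=[CH:8]/[CH2:6][CH2:2][CH:9]C#N`.

On seeing these structures, the forecaster thought of a delocalised allyl radical attacking acrylonitrile. The forecaster reasoned that attack at C2 would put the unpaired electron on C9 next to the cyano group.

The step is an attack of a carbon radical on an alkene with an acceptor group.

The forecaster judged the allyl radical a poor attacker compared with a simple alkyl radical. It reasoned that the spin would be shared between C5 and C6. It argued that addition would give up that delocalisation for only the weaker stabilisation of an alpha-cyano radical plus a new carbon-carbon bond. So the forecaster expected a barrier noticeably above that of an alkyl radical. The forecaster judged that the alkene would give some polar help to a mildly nucleophilic radical, and that the aryloxymethyl substituent and the chlorinated ring would slightly reduce that donation. It assumed that the remote indanone would have no direct effect on the reacting centres.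

The forecaster also weighed the free energy. It reasoned that the large entropy cost of bringing the partners together would mostly be paid already. It expected that dispersion and stacking of acrylonitrile on the aromatic ring would be partly given up at the saddle point, and that further tightening would cost some free energy. For the geometry, the forecaster reasoned that a stabilised radical would make the transition state somewhat later than for reactive alkyl radicals. It expected that transition state to be early to central.

Now the calculation. For everything below, barriers count from the two partners' complex, as gas-phase free energy (298 K and 1 atm, low modes after Grimme). Behind energies and structures stands a neural network potential named OrbMol v2.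

What is the barrier? The computation gives a 12.3 kcal/mol barrier. The blind guess of 14.0 kcal/mol for the barrier lies 1.7 kcal/mol over the calculated value. The barrier is counted from one arrangement and conformer of the partners, and a lower one is not ruled out.

The step as a whole carries a -11.6 kcal/mol reaction energy, from one end of the path to the other.

Next, the bonds around the reacting carbons. In the drawn structures, C2-C9 turns into a single bond. Side by side, the acrylonitrile carbons show C2-C9 measuring 1.33 Å in the path's first minimum, a C2-C9 distance of 1.37 Å at the transition state and a C2-C9 distance of 1.49 Å at the product end of the path.

On the substrate side, the optimised structures have C8-C6 measuring 1.38 Å in the path's first minimum, a C8-C6 distance of 1.42 Å in the transition state and a C8-C6 distance of 1.50 Å at the product end. The neighbouring bond in that chain comes with C5-C8 of length 1.38 Å at the reactant end of the path, a C5-C8 distance of 1.35 Å at the transition state and a C5-C8 distance of 1.32 Å in the path's last minimum.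

That leaves the new bond, the one between the two partners. For it, the computation returns C6-C2 measuring 1.55 Å at the end of the path and a C6-C2 distance of 2.19 Å at the transition state. The forecast of 2.27 Å for C6-C2 is 0.08 Å longer than the calculated value. The potential was trained to match ωB97M-V with def2-TZVPD.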